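`CO/[CH:8]=[CH:6]/[CH:3]=[CH2:5].C=C[CH:1]=[O:2]`

Two bonds have to be made in this step: C5-C1 forms and C8-O2 forms. Nothing is broken outright. The partners are the methoxy-substituted diene `[CH2:5]=[CH:3]/[CH:6]=[CH:8]/OC` and the unsaturated aldehyde `C=C[CH:1]=[O:2]`, and it is the carbonyl group of the aldehyde that reacts, while its vinyl group stays as it is. Inside the diene, C5-C3 drops to a single bond, C6-C8 drops to a single bond, and C3-C6 rises to a double bond. On the aldehyde side, C1-O2 drops to a single bond. The product `C=C[C@@H:1]1[CH2:5][CH:3]=[CH:6][C@H:8](OC)[O:2]1` is a six-membered ring that holds one oxygen, with the methoxy group on C8 and the vinyl group on C1. With labels the whole change is `CO/[CH:8]=[CH:6]/[CH:3]=[CH2:5].C=C[CH:1]=[O:2]>>C=C[C@@H:1]1[CH2:5][CH:3]=[CH:6][C@H:8](OC)[O:2]1`.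

At the saddle point the reacting atoms form a ring of six atoms, and its shape is endo. The saddle point and the minima on both sides were optimised at B3LYP-D3(BJ)/def2-SVP; every other level named below is a single point on those structures.

For anyone reading a barrier out of a paper, the practical questions are these. How high is the climb here? By how much does the number differ when another level is used on the same structures?

The convention has to be stated before any energy: barriers are counted from the separated molecules; unless something else is named they are given in electronic energy, in the gas phase, at B3LYP-D3(BJ)/def2-SVP.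

The shifts come next, starting with the change of basis set alone. In the calculation, going from B3LYP-D3(BJ)/def2-SVP to B3LYP-D3(BJ)/def2-TZVP//B3LYP-D3(BJ)/def2-SVP, in electronic energy in the gas phase, raises the barrier, counted from the separated molecules, by 3.3 kcal/mol. Keeping the basis set of the geometry and changing the functional, going from B3LYP-D3(BJ)/def2-SVP to PBE0-D3(BJ)/def2-SVP//B3LYP-D3(BJ)/def2-SVP, in electronic energy in the gas phase, lowers the barrier, counted from the separated molecules, by 2.3 kcal/mol. Then come the two levels that differ in both respects. For one of them, going from B3LYP-D3(BJ)/def2-SVP to M06-2X/6-311+G(d,p)//B3LYP-D3(BJ)/def2-SVP, in electronic energy in the gas phase, raises the barrier, counted from the separated molecules, by 3.3 kcal/mol. For the other, going from B3LYP-D3(BJ)/def2-SVP to ωB97X-D/6-311+G(d,p)//B3LYP-D3(BJ)/def2-SVP, in electronic energy in the gas phase, raises the barrier, counted from the separated molecules, by 4.5 kcal/mol.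

Now the barriers themselves, in the same order. At the geometry's own level the step has a barrier of 16.7 kcal/mol in electronic energy above the separated molecules at B3LYP-D3(BJ)/def2-SVP in the gas phase. The next entry is a barrier of 19.9 kcal/mol in electronic energy above the separated molecules at B3LYP-D3(BJ)/def2-TZVP//B3LYP-D3(BJ)/def2-SVP in the gas phase. Then comes a barrier of 14.4 kcal/mol in electronic energy above the separated molecules at PBE0-D3(BJ)/def2-SVP//B3LYP-D3(BJ)/def2-SVP in the gas phase. The computed value after that is a barrier of 19.9 kcal/mol in electronic energy above the separated molecules at M06-2X/6-311+G(d,p)//B3LYP-D3(BJ)/def2-SVP in the gas phase. The series closes with a barrier of 21.1 kcal/mol in electronic energy above the separated molecules at ωB97X-D/6-311+G(d,p)//B3LYP-D3(BJ)/def2-SVP in the gas phase.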